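At the reactant end of the path, before any bond has started to change, there is one molecule, the sultine `COC[C@H:1]1[CH:6]=[CH:8][CH2:2][S@:9](=O)[O:3]1`. At the other end there are two, the diene `COC/[CH:1]=[CH:6]\[CH:8]=[CH2:2]` and sulfur dioxide `O=[S:9]=[O:3]`. As drawn, from left to right, this step is a retro-hetero-Diels-Alder loss of sulfur dioxide from a sultine to a diene.

What does the reactant ring hold? Its six members run C1, C6, C8, C2, S9, O3, and O3 closes the ring onto C1. C6 and C8 are the two carbons of a double bond. C2 is a methylene carbon bonded to sulfur, and C1 is a ring carbon bonded to oxygen. S9 carries a second oxygen, doubly bonded and outside the ring; this oxygen has no label and stays on S9 in sulfur dioxide.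

Which bonds break? Two, both in the ring: C2-S9 breaks and C1-O3 breaks. These two cuts release S9, with O3 and the unlabelled oxygen, as sulfur dioxide. The carbons C1, C6, C8 and C2 remain as a chain of four.

What do the drawn structures show for the bonds within those fragments? In the diene, C2-C8 rises to a double bond and C6-C1 rises to a double bond, while C8-C6 drops to a single bond. In sulfur dioxide, O3-S9 rises to a double bond.

What sits on the reacting atoms? C1 bears one hydrogen and a methoxymethyl group, whose methylene is joined to C1 and whose ether oxygen links that methylene to a methyl group. This group stays on C1 in the diene. C2 bears two hydrogens and ends as a plain methylene end. C6 and C8 bear one hydrogen each. C6 is next to C1 and C8 is next to C2, so each carbon of the ring double bond stands beside a carbon of a breaking bond. C1 and S9 are stereocentres as drawn; in the products neither is one.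

And at the saddle point? There the reacting atoms form a ring of six atoms, and the transition state is endo.

Energies are electronic, at B3LYP-D3(BJ)/def2-SVP in the gas phase, counted from the minimum at the reactant end of the path; how far a bond has come means the share made of its change in Wiberg bond order between the path's two ends. 21.4 kcal/mol up to the saddle point, +9.1 kcal/mol from end to end of the path. The saddle point in numbers: C2-S9 2.29 Å (bond order 0.40) and C1-O3 2.00 Å (bond order 0.36).

On the mean the two breaking bonds have come 58% of their way at the saddle point; the 276 steps of its class computed alike show a median of 55%, eight of ten between 53% and 57%: this step lies at the upper edge of that span, within a point of its end. These steps split at their median reaction energy, +7.3 kcal/mol: the less uphill half has its saddle points at a median of 54%, the other half at 56%: in this class the bonds have come less far at the saddle points of the less uphill steps; this step is of the more uphill half. Three classes, computed alike and ordered by their median reaction energies, each with that median and, behind it, the median of how far the bonds have come at its saddle points: a transfer of two hydrogens from a dihydroarene to an alkene, drawn as one step, 33 steps: -39.0 kcal/mol, 40%; a 1,3-dipolar cycloaddition of a nitrone to a thiocarbonyl group, 32 steps: -15.2 kcal/mol, 34%; this step's class, 276 steps: +7.3 kcal/mol, 55%. Eight of ten or more of the steps of this step's class keep within 2 points of its median; allow for as much on a next step of the class; less far the less uphill that next step is.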